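`O=[C:6]1[NH:8][CH2:5]CC[NH:1]1`

Start with what sits around the reacting atoms. You are looking at a six-membered ring with a urea unit in it: C6 carries the carbonyl oxygen and stands between the two nitrogens, N1 and N8. Each nitrogen bears one hydrogen, and the one on N1 is named H1. Next to N8 stands C5, a methylene carbon, and one of its two hydrogens is named H5. Two further methylene groups lead from C5 round to N1.

Here is the reaction as drawn: `O=[C:6]1[NH:8][CH2:5]CC[NH:1]1>>[H][H].[H]/[N:8]=[CH:5]/CC[N:1]=[C:6]=O`.

What has to change? You can read it off the two sides. H1 leaves N1 and H5 leaves C5, so N1-H1 and C5-H5 break, and H5-H1 forms. C6-N8 breaks as well, so the ring opens. C6-N1 rises to a double bond, which gives the isocyanate group at one end of the chain, and N8-C5 rises to a double bond, which gives the imine group at the other end. All of this belongs to one step, and at its transition state the reacting atoms H5, C5, N8, C6, N1 and H1 form a ring of six atoms.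

What would you expect from these structures alone? The forecaster reasoned that pulling both hydrogens off in one motion would be intrinsically costly. It reasoned that H5 would leave C5 as a hydride and that H1 would leave N1 as a proton. The forecaster thought that the ring would have to flatten for the emerging double bonds to align. The forecaster expected a very high barrier. The forecaster argued that C5-H5 would have to stretch a good deal before H5 could reach H1. It concluded that C5-H5 would change first and that H5-H1 would form only then. The forecaster judged the cleavage of C6-N8 to be the most energetic change and expected it to be deferred. It expected the ring opening to complete beyond the saddle point. The forecaster concluded that the path would have two stages through one saddle. It reasoned that products lying uphill would pull the transition state toward their own form, so it should sit late on the path.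

Now let us walk the path itself, and you need two conventions for that. Unless something else is named, an energy here is an electronic energy at B3LYP-D3(BJ)/def2-SVP in the gas phase, and a barrier is counted from the minimum at the reactant end of the path. By bond order is meant the Wiberg bond order in the IAO basis.

Go up to the region of the top and keep four bonds in view: the new contact between the two hydrogens, the two old bonds to those hydrogens, and the ring bond. Here is the molecule at that stage: At 27% of the stretch of the path in which the bonds change the electronic energy at B3LYP-D3(BJ)/def2-SVP in the gas phase is 90.6 kcal/mol above the minimum at the reactant end of the path, with H5-H1 at 0.92 Å (bond order 0.58), C5-H5 at 1.80 Å (0.25), C6-N8 at 1.51 Å (0.87), N1-H1 at 1.53 Å (0.31).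

Where is the transition state? The transition state comes at 28% of the stretch of the path in which the bonds change. The blind forecast that the transition state would be late does not hold: judged by how far the bond changes have come, the transition state is central.

And how high is the top? In the calculation the step has a barrier in electronic energy above the minimum at the reactant end of the path at B3LYP-D3(BJ)/def2-SVP in the gas phase that comes to 90.7 kcal/mol. Beside it stands a barrier in electronic energy above the minimum at the reactant end of the path at ωB97M-V/def2-TZVP//B3LYP-D3(BJ)/def2-SVP in the gas phase that comes to 95.2 kcal/mol. The blind forecast of 78.0 kcal/mol for the barrier in electronic energy above the minimum at the reactant end of the path at B3LYP-D3(BJ)/def2-SVP in the gas phase lies 12.7 kcal/mol under the calculated value.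

Now take the bonds one by one and ask where each change reaches its midpoint. On the hydrogen side, C5-H5 is half changed at 18% of the stretch of the path in which the bonds change, N1-H1 is half changed at 20% of that stretch, and H5-H1 is half changed at 23% of that stretch. The blind forecast that C5-H5 would change before H5-H1 along the path does not hold: along the path C5-H5 and H5-H1 change together.

The ring bond comes next: C6-N8 is half changed at 62% of the stretch of the path in which the bonds change. Along the path C6-N8 lags behind C5-H5, and along the path N1-H1 changes before C6-N8.

So how many stages does the path have? The blind forecast that the path would run in two stages does not hold: along the path the bonds change in one stage.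

Walk on over the top. What is there to see at the ring bond and at the new pair of hydrogens? At 74% of the stretch of the path in which the bonds change the electronic energy at B3LYP-D3(BJ)/def2-SVP in the gas phase is 74.8 kcal/mol above the minimum at the reactant end of the path, with H5-H1 at 0.76 Å (bond order 0.96), C5-H5 at 2.68 Å (0.00), C6-N8 at 1.77 Å (0.47), N1-H1 at 2.26 Å (0.02). The point at 74% of that stretch is not the path's end: its energy stands 24.7 kcal/mol above the minimum at the product end of the path. The calculation gives a reaction energy of 50.1 kcal/mol in electronic energy between the minima at the two ends of the path at B3LYP-D3(BJ)/def2-SVP in the gas phase.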